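What can be read off the structures alone? The forecaster saw the two species and the bonds that change, and it saw no energy, no length and no charge. The step on the page runs `c1coc([B:1](c2ccco2)[CH2:2][C:4]#[N:5])c1>>c1coc([B:1](c2ccco2)[N:5]=[C:4]=[CH2:2])c1`. The step drawn here, read from left to right, is a 1,3 shift of boron from carbon to nitrogen in alpha-boryl nitriles. On the left, B1 carries two furan rings and the methylene carbon C2, which leads through C4 to the nitrile nitrogen N5. On the right the same boron stands on N5, and C4 carries double bonds to both C2 and N5. So B1-N5 forms and B1-C2 breaks, while C2-C4 rises to a double bond and C4-N5 goes from a triple bond to a double bond.

What would such a shift cost? The forecaster pictured the empty p orbital of boron reaching across C2, C4 and N5 in a four-membered arrangement. It reasoned that the nitrile would have to bend toward boron, and that this bending would be the main part of the barrier. The forecaster thought the two furyl groups should feed electron density into the empty orbital, and that this would make boron less eager for the nitrogen lone pair. The forecaster inferred one figure for the barrier from these costs. It reasoned that the strong new boron-nitrogen bond should make the step release energy, and that such a shift should have its transition state near the middle of the path. It expected the two partial bonds to boron to be of similar extent. The forecaster concluded that the transition state would be central, and that each of the two partial bonds would have its own stretched length there.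

Each of these claims needs its own test. What lies between the two ends of the path? The path runs in one stage. Any energy needs its terms stated, and here what follows is electronic energy with zero-point energy at ωB97M-V/def2-TZVP on geometries from B3LYP-D3(BJ)/def2-SVP in the gas phase, with each barrier counted from the minimum at the reactant end of the path, wherever nothing else is named. For the overall step the calculation finds a 5.2 kcal/mol reaction energy at ωB97M-V/def2-TZVP//B3LYP-D3(BJ)/def2-SVP in the gas phase, in electronic energy with zero-point energy, between the minima at the two ends of the path. The forecaster's guess that the step would release energy does not hold at this level. How high is the climb? The calculation gives a barrier of 34.5 kcal/mol at ωB97M-V/def2-TZVP//B3LYP-D3(BJ)/def2-SVP in the gas phase, in electronic energy with zero-point energy, above the minimum at the reactant end of the path. The blind forecast of 27.0 kcal/mol for the barrier in electronic energy with zero-point energy above the minimum at the reactant end of the path at ωB97M-V/def2-TZVP//B3LYP-D3(BJ)/def2-SVP in the gas phase was 7.5 kcal/mol too low.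

One number for the climb leaves the geometry open. The bond that breaks is the place to begin. How long is B1-C2 on the left of the reaction, and how long at the saddle point? The reactant has B1-C2 measuring 1.60 Å at the reactant end of the path, and the saddle point has B1-C2 measuring 1.99 Å at the transition state. The forecast of 2.05 Å for B1-C2 was 0.06 Å too long, which counts as a hit. Now the partner bond. How close has N5 come to boron at the saddle point, set against the bond in the product? The product has B1-N5 measuring 1.41 Å at the product end of the path, while the transition state shows B1-N5 measuring 1.73 Å at the transition state. For this distance, the forecast of 1.95 Å for B1-N5 was 0.22 Å too long.

Distances are one measure of a bond, and bond orders and charges are another, whose terms need stating as well. The charges are IAO charges and the bond orders are of Wiberg's kind, in the IAO basis, at B3LYP-D3(BJ)/def2-SVP. How much bonding does boron keep with its two neighbours at the saddle point? There the calculation shows a B1-N5 bond order of 0.56 at the transition state and a B1-C2 bond order of 0.47. What of the two bonds of the chain, C2-C4 and C4-N5? The same structure has a C2-C4 bond order of 1.34 and a C4-N5 bond order of 2.22. Has charge moved during the climb? That question needs each atom at both places on the path. B1 carries 0.19 e on B1 at the reactant end of the path and then 0.26 e on B1 at the transition state. On C2 stand -0.41 e on C2 at the reactant end of the path and then -0.35 e on C2 at the transition state. N5 has -0.27 e on N5 at the reactant end of the path and then -0.24 e on N5 at the transition state.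

One question remains: how far have the two bonds to boron come, as a share of their whole change? B1-N5 stands at 46% of its change in bond order, and B1-C2 stands at 57% of its change in bond order. The two forming and breaking bonds have made 51% of their change in bond order on average. On the shape of the saddle point, the blind forecast that the transition state would be central holds: this is a central transition state.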